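Start with the groups around the reacting atoms in `Br[C:4]1=[CH:9][CH2:3][S:8][CH:7]=[CH:1]1>>Br/[C:4]([CH:9]=[CH2:3])=[CH:1]/[CH:7]=[S:8]`. C3 is the one saturated carbon of the ring, a methylene bearing two hydrogens and set between S8 and C9. S8 carries nothing beyond its two ring bonds, to C3 and C7. The bromine stands on C4, the ring carbon bonded to C9 and C1, and C9, C1 and C7 each bear one hydrogen. The ring has six atoms as drawn, with double bonds at C9-C4 and C1-C7. The step drawn here, read from left to right, is a six-electron ring opening of a 2H-thiopyran, in which the bond from sulfur to the saturated ring carbon breaks, to an open-chain thiocarbonyl compound with a cis middle double bond. S8-C3 breaks, which opens the ring. C3-C9 rises to a double bond, and C3 now bears two hydrogens and C9. C9-C4 drops to a single bond, C4-C1 rises to a double bond, and C1-C7 drops to a single bond. S8-C7 rises to a double bond, and S8 now bears C7 alone. In the steps of this class one molecule passes through the saddle point; either barrier is a height above the reactant at its lowest located minimum; energies, harmonic frequencies and geometries are from B3LYP-D3(BJ)/def2-SVP, the gas ideal, 1 atm, 298.15 K. A free energy of activation holds more than the electronic barrier: the changes in zero-point energy and thermal enthalpy, and the entropy change times minus the temperature. For this step the calculation gives 22.5 kcal/mol in electronic energy and 21.1 kcal/mol in free energy: its correction is -1.4 kcal/mol. -0.1 kcal/mol is the entropy term by itself: translation and nearly all rotation of the single molecule carry through to the saddle point unchanged. Over 290 counted steps of the class: a median correction of -1.6 kcal/mol, -2.0 kcal/mol to -1.2 kcal/mol for four in five; this step's correction lies inside that range. An estimate for a further step of the class: its electronic barrier with 1.6 kcal/mol taken off, give or take 0.4 kcal/mol; at least four counted steps in five bear that out. 22.5 kcal/mol less 1.6 kcal/mol leaves 20.9 kcal/mol; computed: 21.1 kcal/mol; the gap, 0.2 kcal/mol, lies inside the margin. B3LYP-D3(BJ)/def2-SVP puts this step's electronic barrier too low: on the same geometries ωB97M-V/def2-TZVP gives 30.8 kcal/mol.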